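Look at the reactant `C=C(C)OC/C=C/OC(C)=O` with me before any number appears. Written with labels it is `CC(=O)O/[CH:2]=[CH:3]/[CH2:6][O:4][C:1](C)=[CH2:9]`. What sits where? C1 carries a methyl group, the terminal methylene C9 and the ether oxygen O4. O4 is bonded to the methylene C6, C6 to C3, and C3 is doubly bonded to C2. C2 carries an acetoxy group. Count the chain C9, C1, O4, C6, C3, C2 and you have six atoms with a double bond at each end.

What has to happen to reach `CC(=O)O[C@H:2]([CH2:9][C:1](C)=[O:4])[CH:3]=[CH2:6]`? C9-C2 forms and O4-C6 breaks. C1-O4 rises to a double bond and C6-C3 rises to a double bond. C9-C1 drops to a single bond and C3-C2 drops to a single bond. At the transition state the reacting atoms form a ring of six atoms, and its shape is a chair.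

How high is the saddle point, and does the answer depend on which kind of energy you quote and on where you start counting? A convention comes ahead of any value: barriers are counted from the reactant at its lowest located minimum; unless something else is named they are given in electronic energy, in the gas phase, at ωB97M-V/def2-TZVP//B3LYP-D3(BJ)/def2-SVP.

In that convention the calculation finds a 31.3 kcal/mol barrier in electronic energy above the reactant at its lowest located minimum at ωB97M-V/def2-TZVP//B3LYP-D3(BJ)/def2-SVP in the gas phase.

Now walk through the kinds of energy with the same saddle point. What does zero-point energy do? Here going from electronic energy to electronic energy with zero-point energy at B3LYP-D3(BJ)/def2-SVP in the gas phase lowers the barrier, counted from the reactant at its lowest located minimum, by 1.3 kcal/mol. With that correction you get a 29.9 kcal/mol barrier in electronic energy with zero-point energy above the reactant at its lowest located minimum at ωB97M-V/def2-TZVP//B3LYP-D3(BJ)/def2-SVP in the gas phase. The thermal terms come next, and going from electronic energy to enthalpy at B3LYP-D3(BJ)/def2-SVP in the gas phase lowers the barrier, counted from the reactant at its lowest located minimum, by 1.8 kcal/mol. The enthalpy version of the climb is a 29.5 kcal/mol barrier in enthalpy above the reactant at its lowest located minimum at ωB97M-V/def2-TZVP//B3LYP-D3(BJ)/def2-SVP in the gas phase. And the free energy? For this step going from electronic energy to free energy (harmonic, 1 atm) at B3LYP-D3(BJ)/def2-SVP in the gas phase moves the barrier, counted from the reactant at its lowest located minimum, by 0.1 kcal/mol, which counts as about the same. What if the low modes are handled after Grimme? The computed value is then a 30.7 kcal/mol barrier in free energy (low modes after Grimme, 1 atm) above the reactant at its lowest located minimum at ωB97M-V/def2-TZVP//B3LYP-D3(BJ)/def2-SVP in the gas phase.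

One term needs a word from me. The standard state of a free energy for dissolved species is the reference concentration, one mole per litre, at which every species is taken to be present. For our single reactant molecule the outcome is a 31.3 kcal/mol barrier in free energy (harmonic, 1 M) above the reactant at its lowest located minimum at ωB97M-V/def2-TZVP//B3LYP-D3(BJ)/def2-SVP in the gas phase.

Where did we start counting? There is a second starting point on offer. For it you have a 27.8 kcal/mol barrier in electronic energy above the minimum at the reactant end of the path at ωB97M-V/def2-TZVP//B3LYP-D3(BJ)/def2-SVP in the gas phase.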